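Let us put the reactant on the board: `[CH3:5][CH2:7][N:9]1[CH2:8][C@H:3]1C`. It is a three-membered ring of one nitrogen and two carbons. N9 bears an ethyl group, made of C7 next to nitrogen and C5 beyond it. One ring carbon, C3, bears a methyl group and the hydrogen H3. The other ring carbon, C8, is a methylene group.

Five channels share this reactant. In channel 2, `C[C@H]1[N:9]([CH2:7][CH3:5])[CH2:8]1>>[CH2:5]=[CH2:7].[H][H].C[C@H]1[N:9]=[CH:8]1`, the bonds C5-H5, C7-N9 and C8-H8a break and H5-H8a forms; the reacting atoms make a ring of six atoms at the transition state, and the product side holds ethylene, dihydrogen and a ring imine. Channel 1 is its twin at the other ring carbon: C3-H3 breaks where channel 2 breaks C8-H8a, and the new bond is H5-H3. In channel 3, `C[C@H]1[N:9]([CH2:7]C)[CH2:8]1>>C[C@H]1[N+:9]([CH-:7]C)=[CH:8]1.[H][H]`, the ethyl group stays on nitrogen: C7-H7 and C8-H8a break, H7-H8a forms, and the product is drawn with a negative C7 beside a positive N9. Channel 4 does the same with C3-H3 as the ring bond that breaks. In channel 5, `CC[N:9]1[C@H](C)[CH2:8]1>>CC[NH+:9]1[C@H](C)[CH-:8]1`, C8-H8b breaks and N9-H8b forms, and nothing leaves the molecule.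

What would we say from the drawings alone? The forecaster reasoned that channels 1 and 2 should have the smallest barriers, since their products are neutral and closed-shell. It thought that the forming dihydrogen bond would repay much of what the two breaking bonds to hydrogen demand. Between these two, the forecaster expected channel 1 to lie below channel 2, because the bond to hydrogen at the methyl-bearing carbon should be weaker and the imine would be more substituted. Channel 5 was expected in the middle, as a shift of one hydrogen that breaks only one bond but gives a product with separated charges. The forecaster judged that channels 3 and 4 would lie on top, because they should combine two broken bonds to hydrogen with separated charges. It reasoned that channel 4 would come under channel 3, by the same argument about substitution.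

Before any energy, the convention: what follows is electronic energy at ωB97X-D3/def2-TZVP in the gas phase wherever nothing else is named, with each barrier counted from the reactant as the data set optimised it. The energies at ωB97X-D3/def2-TZVP are those of the data set of Grambow, Pattanaik and Green; the set checked for each saddle point that the motion of the imaginary mode fits the bonds that change and reports no path followed down from any of them; bond orders, charges and any energy named at B3LYP-D3(BJ)/def2-SVP are ours, on the data set's geometries. Now the ranking of the five: the blind forecast that the barriers would rise in the order channel 1, channel 2, channel 5, channel 4 and channel 3 does not hold: in rising order of the barrier in electronic energy at ωB97X-D3/def2-TZVP in the gas phase (above the reactant as the data set optimised it): channel 5, 68.3 kcal/mol; channel 4, 89.4 kcal/mol, and channel 3, 90.1 kcal/mol, about the same; channel 1, 97.4 kcal/mol; channel 2, 99.3 kcal/mol.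

We can set two of these barriers side by side: the barrier in electronic energy at ωB97X-D3/def2-TZVP in the gas phase (above the reactant as the data set optimised it) of channel 5 lies 21.1 kcal/mol below that of channel 4. Over the whole set we find a range of 31.0 kcal/mol between the smallest and the largest value of the barrier in electronic energy at ωB97X-D3/def2-TZVP in the gas phase (above the reactant as the data set optimised it) in the series. No winner is named among these channels: the data set holds further channels from this reactant that are not told here.

Next we look at the two sides of each channel, in rising order of the reaction energy in electronic energy at ωB97X-D3/def2-TZVP in the gas phase (between the two sides as the data set optimised them): channel 5, 51.1 kcal/mol; channel 1, 61.9 kcal/mol; channel 2, 68.0 kcal/mol; channel 4, 77.2 kcal/mol, and channel 3, 77.9 kcal/mol, about the same.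

Now the saddle points themselves. One definition is needed here: by bond order is meant the Wiberg bond order in the IAO basis, at B3LYP-D3(BJ)/def2-SVP on the data set's geometries. The transition state is late in all five channels. For the ethylene-losing pair, on average the four forming and breaking bonds stand at 66% of their change in bond order at the transition state of channel 2, and on average the four forming and breaking bonds stand at 65% of their change in bond order at the transition state of channel 1. Among the breaking bonds there, at the transition state of channel 2, C5-H5, C7-N9 and C8-H8a are about equally far along. The new bond between the hydrogens has its own figure: H5-H8a has made 58% of its change in bond order at the transition state of channel 2. For the pair that keeps the ethyl group, on average the three forming and breaking bonds stand at 72% of their change in bond order at the transition state of channel 3, and on average the three forming and breaking bonds stand at 73% of their change in bond order at the transition state of channel 4. In the hydrogen shift, N9-H8b has made 61% of its change in bond order at the transition state of channel 5, and C8-H8b has made 64% of its change in bond order. On how evenly the bonds share the change, the calculation has a synchronicity of 0.96 at the transition state of channel 2 and a synchronicity of 0.97 at the transition state of channel 5.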